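Two bonds have to be made in the reaction `CC(=O)[N-:2]/[N+:9](C)=[N:5]/C(F)(F)F.N#CC[C:1]#[CH:7]>>CC(=O)[N:2]1[N:9](C)[N:5](C(F)(F)F)[CH:7]=[C:1]1CC#N`: N5-C7 and N2-C1. No bond is drawn as breaking outright. N5-N9 drops to a single bond. C7-C1 is drawn triple on the left and double on the right. The step drawn here, read from left to right, is a 1,3-dipolar cycloaddition of an azimine to an alkyne.

Read the left side atom by atom. In `CC(=O)[N-:2]/[N+:9](C)=[N:5]/C(F)(F)F` the chain of three nitrogens runs N2, N9, N5. N2 carries the acetyl group and the formal negative charge, N9 carries a methyl group and the formal positive charge, and N5 carries the trifluoromethyl group. In `N#CC[C:1]#[CH:7]` the triple bond lies at the end of the chain: C7 carries a hydrogen and C1 carries the cyanomethyl group.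

The two outer nitrogens of the chain are the atoms that take up the two alkyne carbons. N5 goes to C7, the carbon with the hydrogen, and N2 goes to C1, the carbon with the cyanomethyl group. On the right, the atoms N2, N9, N5, C7 and C1 make a ring of five in `CC(=O)[N:2]1[N:9](C)[N:5](C(F)(F)F)[CH:7]=[C:1]1CC#N`, with the acetyl group on N2, the methyl group on N9, the trifluoromethyl group on N5 and the cyanomethyl group on C1.

What remains open lies along the path, and for that energies and bond orders are needed. Unless something else is named, an energy here is an electronic energy at B3LYP-D3(BJ)/def2-SVP in the gas phase, and a barrier is counted from the complex of the two partners. The bond orders are of Wiberg's kind, in the IAO basis. Take N5 with C7 and N2 with C1 at a point on the climb: at 26% of the stretch of the path in which the bonds change the electronic energy at B3LYP-D3(BJ)/def2-SVP in the gas phase is 14.6 kcal/mol above the complex of the two partners, with N5-C7 at 2.30 Å (bond order 0.18), N2-C1 at 2.36 Å (0.16).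

Where does the transition state lie? The transition state comes at 40% of the stretch of the path in which the bonds change, and judged by how far the bond changes have come, the transition state is early.

How high does it stand? In the calculation, the climb to it comes out as a 16.6 kcal/mol barrier in electronic energy above the complex of the two partners at B3LYP-D3(BJ)/def2-SVP in the gas phase. Right beside it, the calculation has a 19.7 kcal/mol barrier in electronic energy above the complex of the two partners at ωB97M-V/def2-TZVP//B3LYP-D3(BJ)/def2-SVP in the gas phase.

The two new bonds, N5-C7 and N2-C1, close the ring. Do they change together or one after the other? Along the path N5-C7 and N2-C1 change together. N5-C7 and N2-C1 are about equally far along at the transition state. Each of the two has its own mark on the path: N5-C7 is half changed at 54% of the stretch of the path in which the bonds change, and N2-C1 is half changed at 56% of that stretch. The path runs in one stage.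

Look once more at N5 with C7 and N2 with C1: at 98% of the stretch of the path in which the bonds change the electronic energy at B3LYP-D3(BJ)/def2-SVP in the gas phase is 33.2 kcal/mol below the complex of the two partners, with N5-C7 at 1.53 Å (bond order 0.99), N2-C1 at 1.51 Å (0.93). The point at 98% of that stretch is not the path's end: its energy stands 24.4 kcal/mol above the minimum at the product end of the path. The calculation finds a reaction energy of -57.6 kcal/mol in electronic energy between the minima at the two ends of the path at B3LYP-D3(BJ)/def2-SVP in the gas phase.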